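How far along its path does the saddle point of this step lie, how does that position go with the reaction energy, inside the class and from class to class, and does this step go with its class?

The groups at the reacting atoms can be read off the reaction as drawn, `COC(=O)c1ccc(/[C:5](=[N:4]\C)[N:3]=[N+:6]=[N-:8])cc1>>COC(=O)c1ccc(-[c:5]2[n:4](C)[n:8][n:6][n:3]2)cc1`: a methyl group sits on N4, a benzene ring sits on C5, and an azide group sits on C5 through N3. The benzene ring bears a methyl ester group at the ring carbon opposite its bond to C5. The step drawn here, read from left to right, is an azide-tetrazole ring closure.

The reactant is an open chain at its reacting end: N4 is double-bonded to C5, C5 is single-bonded to N3, and the azide group runs from N3 through N6 to N8. C5 has three neighbours, namely N4, N3 and a carbon of the benzene ring, and it bears no hydrogen. N4 has two neighbours, C5 and the methyl carbon. N8 is the end of the azide group, with one neighbour, N6, and a formal negative charge; N6 has the formal positive charge. The product carries no formal charge on any atom as drawn. It holds a five-membered ring of four nitrogens and one carbon, linked to the benzene ring through its carbon and bearing the methyl group on a nitrogen. Going round that ring, C5 is bonded to N4, N4 to N8, N8 to N6, N6 to N3, and N3 back to C5.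

One bond forms in this step: N4-N8 closes the ring. No bond breaks. With the ring written in localised bonds, C5-N3 rises to a double bond, and N4-C5 and N3-N6 each drop to a single bond. N6-N8 is drawn as a double bond in the reactant and stands as a ring bond in the product. The methyl group stays on N4, the benzene ring stays on C5, and the ester group keeps its place on the benzene ring, with all its bonds as drawn on both sides.

Energies are electronic, at B3LYP-D3(BJ)/def2-SVP in the gas phase, counted from the minimum at the reactant end of the path; how far a bond has come means the share made of its change in Wiberg bond order between the path's two ends. 13.1 kcal/mol is the barrier, -18.1 kcal/mol the reaction energy. The saddle point in numbers: N4-N8 2.19 Å (bond order 0.32). The forming bond has come 23% of its way at the saddle point; the 382 steps of its class computed alike show a median of 36%, eight of ten between 23% and 39%: this step lies at the lower edge of that span, within a point of its end. Up to a reaction energy of +0.9 kcal/mol, their median, these steps make up the half with the lower reaction energies, with saddle points at a median of 25%; the other half at 38%: in this class the bonds have come less far at the saddle points of the steps with the lower reaction energies; this step is of the half with the lower reaction energies. Over 87 classes computed alike the classes' saddle points lie at a median of 27% in the most downhill third of the classes, by their median reaction energies (-107.9 kcal/mol to -31.5 kcal/mol), of 39% in the middle third and of 51% in the third at the uphill end (-9.5 kcal/mol to +39.7 kcal/mol); this step's class, at +0.9 kcal/mol, stands in the last third; for related steps textbooks know this direction, the more downhill the earlier the saddle point, as the Hammond postulate. On a next step of this step's class allow for 13 points to either side of the class's median: eight of ten or more of its steps lie within that; less far the lower that next step's reaction energy. At the more reliable ωB97M-V/def2-TZVP the median reaction energy for this step's class would be about -5 kcal/mol in place of +0.9 kcal/mol, so over half of the steps counted for it are downhill, not uphill.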